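Before anything is claimed, what do the drawn structures give? In `C[CH:3]=[C:7]=O` a methyl group and a hydrogen sit on C3, and C3 is doubly bonded to C7, which carries the ketene oxygen. In `[O:9]=[CH:5]C(F)F` a difluoromethyl group and a hydrogen sit on C5, and C5 is doubly bonded to O9. The product `C[C@@H:3]1[C:7](=O)[O:9][C@@H:5]1C(F)F` holds a four-membered ring. Reaching it takes two new bonds, C3-C5 and C7-O9, while C3-C7 and C5-O9 each drop to a single bond. In the drawn product, O9 stands between C5 and C7, and the ketene oxygen stays on C7 as a carbonyl oxygen.

What would one expect from that alone? The forecaster reasoned that O9 would be the nucleophilic end of the aldehyde and that C7 would be the most electrophilic atom present. It reasoned that C7-O9 would change before C3-C5, with C3-C5 closing afterward. The forecaster expected one concerted step with no intermediate. The forecaster reasoned that C3-C5 would still be long at the transition state while C7-O9 would be well advanced, and it concluded that the transition state would be central. The forecaster argued that the fluorines would raise the cost of the attack of O9 on C7, and it judged the barrier with that cost in mind.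

Those are claims, and a sceptic asks what number would test each one. The height needs an energy, the place of the saddle point needs a position on the path, and the sequence needs numbers on each bond. Some terms must be fixed before any of these can be read: barriers are counted from the complex of the two partners; unless something else is named they are given in electronic energy, in the gas phase, at B3LYP-D3(BJ)/def2-SVP. Likewise, the bond orders are of Wiberg's kind, in the IAO basis and the charges are IAO charges.

Start at the reactant end, and look at the two gaps that must close. 4% into the stretch of the path in which the bonds change, the electronic energy at B3LYP-D3(BJ)/def2-SVP in the gas phase stands at 11.8 kcal/mol above the complex of the two partners; C3-C5 is 2.45 Å long (bond order 0.09), C7-O9 is 2.41 Å long (0.04).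

Where on the path is the highest point, and how high is it? The transition state comes at 36% of the stretch of the path in which the bonds change. The saddle point carries a barrier in electronic energy above the complex of the two partners at B3LYP-D3(BJ)/def2-SVP in the gas phase that comes to 22.8 kcal/mol. Beside it stands a barrier in electronic energy above the complex of the two partners at ωB97M-V/def2-TZVP//B3LYP-D3(BJ)/def2-SVP in the gas phase that comes to 24.2 kcal/mol.

Both claims about the saddle point can now be tested. On its height, the blind forecast of 25.0 kcal/mol for the barrier in electronic energy above the complex of the two partners at B3LYP-D3(BJ)/def2-SVP in the gas phase was 2.2 kcal/mol too high. As to where it lies, the blind forecast that the transition state would be central does not hold: judged by how far the bond changes have come, the transition state is early.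

How many stages does the path run in? The forecast that the path would run in one stage holds: the path runs in one stage.

The same two gaps need reading once more at the product end. 98% into the stretch of the path in which the bonds change, the electronic energy at B3LYP-D3(BJ)/def2-SVP in the gas phase stands at 17.4 kcal/mol below the complex of the two partners; C3-C5 is 1.60 Å long (bond order 0.93), C7-O9 is 1.40 Å long (0.97).

One question remains open so far: do the two bonds change together, or one after the other? The numbers to ask for are the places on the path where each bond stands midway through its change. C3-C5 reaches half of its change at 45% of the stretch of the path in which the bonds change, and C7-O9 reaches half of its change at 50% of that stretch. On the sequence, the blind forecast that C7-O9 would change before C3-C5 along the path stays open: the calculation does not settle it.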